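`[N-:1]=[N+:7]=[O:2].c1cncc(C[C:8]#[CH:3])c1>>c1cncc(C[c:8]2[n:1][n:7][o:2][cH:3]2)c1`

`[N-:1]=[N+:7]=[O:2].c1ccc(CC[C:8]#[CH:3])cc1>>c1ccc(CC[c:8]2[n:1][n:7][o:2][cH:3]2)cc1`

The two reactions shown share their class: either one, taken from left to right as drawn, is a 1,3-dipolar cycloaddition of nitrous oxide to an alkyne.

The single change between the two structures is the group on the methylene carbon attached to C8: a 3-pyridyl group in the 3-pyridyl member, a benzyl group in the benzyl member. On the left-hand side of each reaction stand two molecules: nitrous oxide, with N7 bonded to N1 and to O2, and a terminal alkyne, with C3 carrying a hydrogen and triply bonded to C8. On the right-hand side of each stands one molecule, with a five-membered ring in which O2 is bonded to N7 and C3, and N1 is bonded to N7 and C8. Two bonds stand on the right-hand side alone: O2-C3 and N1-C8. The triple bond between C3 and C8 is lost, as are the double bond drawn for O2-N7 and the formal charges on N1 and N7; N7-N1 stays double in the ring's Kekulé form. These three atom pairs remain bonded as ring bonds. On both sides of both reactions, the methylene carbon separates the changed group from C8. The group therefore stands not on an atom whose bonds change but on a neighbour of one.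

Gas phase and electronic energy are common to the four reaction energies; one definition serves both members: right-hand side less left-hand side, taken between the separate, relaxed molecules of the two sides; lower means further towards the negative; at 1.0 kcal/mol or less apart, two reaction energies are too close to call; the same structures, those optimised at B3LYP-D3(BJ)/def2-SVP, are used at both levels.

At M06-2X/def2-TZVP, -41.9 kcal/mol is computed as the reaction energy of the 3-pyridyl member, -43.2 kcal/mol as that of the benzyl member; the difference comes to 1.3 kcal/mol, and the lower value belongs to the benzyl member.

At ωB97M-V/def2-TZVP the 3-pyridyl member shows a reaction energy of -45.2 kcal/mol, the benzyl member one of -46.5 kcal/mol; the benzyl member's reaction energy is the lower of the two, by 1.3 kcal/mol.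

The difference, the benzyl member's reaction energy less the 3-pyridyl member's, is itself a reaction energy: that of a formal exchange, the benzyl member's reaction run forwards and the 3-pyridyl member's run backwards.

The 3-pyridyl member's reaction energy shifts by -3.3 kcal/mol between M06-2X/def2-TZVP and ωB97M-V/def2-TZVP; the benzyl member's shifts by -3.3 kcal/mol; the difference is -1.3 kcal/mol both times: unchanged to the tenth.

For this class the count runs over 30 pairs, which draw on 31 reactions: the median sizes are 3.3 kcal/mol for the shift of a reaction energy and 0.1 kcal/mol for the change of a difference; in eight pairs out of ten the change stays at 0.2 kcal/mol or less; of 15 pairs with a lower member at M06-2X/def2-TZVP, that member is still the lower at ωB97M-V/def2-TZVP in 14, the other one in none, and the call is too close in 1; the pairs counted for the class include this pair.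

On a further pair from this class, take the difference at ωB97M-V/def2-TZVP to be its value at M06-2X/def2-TZVP: within 0.2 kcal/mol of that value eight times out of ten; the lower member stays the lower in 14 of 15 pairs that can be ranked; one reaction energy alone shifts by 3.3 kcal/mol in the median, at least double the 0.1 kcal/mol of a difference; the accuracy of either level is not what these counts test.

The rule holds exactly here: the difference is the same to the tenth at both settings; the benzyl member stays the lower member, at M06-2X/def2-TZVP and at ωB97M-V/def2-TZVP.

How often such an estimate holds was counted on some computed cases of the class; for further cases it may hold less often.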